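`Clc1ccc([C:2](CCn2cnc3c(Cl)ncnc32)=[O:3])c(Cl)c1.[RuH2:5]<-1<-2(<-[C-]#[O+])<-[P](C)(C)CC[NH:4]2CC[P]1(C)C`

The organic partner is a ketone: carbonyl carbon C2, double-bonded to O3, bears a dichlorophenyl ring, with chlorines ortho and para to the carbonyl, and a carbon chain that ends on a ring nitrogen of a chloropurine. That purine joins a six-membered ring to a five-membered ring; the chain sits on the five-membered ring and the chlorine on the six-membered ring. This ketone meets a ruthenium hydride in the step: `Clc1ccc([C:2](CCn2cnc3c(Cl)ncnc32)=[O:3])c(Cl)c1.[RuH2:5]<-1<-2(<-[C-]#[O+])<-[P](C)(C)CC[NH:4]2CC[P]1(C)C>>Clc1ccc([C@H:2](CCn2cnc3c(Cl)ncnc32)[O-:3])c(Cl)c1.[RuH+:5]<-1<-2(<-[NH:4](CC[P]2(C)C)CC[P]1(C)C)<-[C-]#[O+]`. An arrow in the drawing is a bond whose two electrons come from the ligand. OrbMol v2 (a neural network potential) supplied both geometries and energies. The two drawn molecules lie together as a single complex at the start, and the ligands on Ru5 at the start include carbon monoxide and an amine pincer with two dimethylphosphino arms. Ru5 also bears H5 and a second hydride, and N4 bears H4. As drawn, C2-H5 forms while Ru5-H5 breaks. The drawing shows a hydride transfer from ruthenium to a carbonyl carbon, which gives an ion pair. In the drawn product the organic part is an alkoxide, with the negative charge on O3 and a stereocentre at C2, and the metal part is a cation with the second hydride still on Ru5. Three questions remain open. How far along is the transfer at the top? What becomes of H4 on N4? Does H5 part entirely from the metal? No bond lengths are given for the start and the end, as too few were checked. At the top C2-H5 is 1.74 Å, and at the top Ru5-H5 measures 1.75 Å. The angle Ru5-H5-C2 measures 148° at the top. O3-C2 is 1.24 Å at the top, and Ru5-N4 is 2.18 Å at the top. O3···H4 is 1.83 Å at the top, and at the top the angle N4-H4-O3 comes to 162°. At the top N4-H4 stands at 1.03 Å. H4 stays on N4, and at the end it holds O3 in an ion pair, and its own move was not followed. The drawing omits it, but at the end H5 is still held by Ru5 as well. OrbMol v2 was fitted to ωB97M-V/def2-TZVPD; a small network taught at this level on similar steps corrected the electronic energies. Next come the energies of the step. Barriers count from the starting form, in gas-phase electronic energy. The path crosses a saddle point 2.2 kcal/mol above the start. The barrier starts from a single conformer and arrangement of the partners, and a lower one may exist. The end lies 7.8 kcal/mol below the start. One barrier of the step, forward or back, lies near the method's error. The electronic energies include no zero-point energy, and a hydrogen moves in this step.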